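Which bonds have to be made and broken in `c1ccc(O[C@@H:9]2[CH:4]=[CH:1][CH2:7]2)cc1>>c1ccc(O/[CH:9]=[CH:4]/[CH:1]=[CH2:7])cc1`? One bond breaks, C9-C7, and no new bond forms between atoms that were apart. Read the left side with me. You have a ring of four carbons, C9, C4, C1 and C7, joined in that order, with C7 bonded back to C9. C9 carries a hydrogen and the phenoxy oxygen, C7 is a methylene carbon, and C4 and C1 share the one double bond of the ring.

What do you find on the right side? An open chain of the same four carbons, with the phenoxy oxygen on C9 at one end and a methylene group at the other end, C7. So what has to happen to the remaining bonds of the chain? Walk along it. C9-C4 rises to a double bond. C4-C1 drops to a single bond. C1-C7 rises to a double bond. The double bond of the ring stood in the middle of the chain, and the middle of the chain now holds a single bond, flanked by two double bonds: you have gone from a cyclobutene to a diene.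

What becomes of the stereocentre at C9? It is gone on the right, where C9 is a doubly bonded carbon, and the double bond C9-C4 is drawn E, with the oxygen and C1 on opposite sides. The carbon-oxygen bond and the phenyl ring stay as they are on the drawing. All these changes belong to the same step, so one saddle point separates the ring from the diene.

How high is that saddle point? Energies are electronic, at B3LYP-D3(BJ)/def2-SVP; the barrier is counted from the minimum at the reactant end of the path; each number in a solvent rests on single points at the gas-phase geometries and is set against the gas phase; 0.5 kcal/mol or less counts as about the same. For this opening of the ring, the calculation finds a barrier of 24.7 kcal/mol in the gas phase. In acetonitrile the conductor-like model raises the barrier by 0.4 kcal/mol and SMD raises it by 0.9 kcal/mol: the first counts as about the same as in the gas phase. In toluene the conductor-like model raises the barrier by 0.2 kcal/mol and SMD raises it by 0.9 kcal/mol: the first counts as about the same as in the gas phase. Acetonitrile and toluene leave the barrier about where the other does, 0.2 kcal/mol apart, both in the conductor-like model. The phenoxy oxygen on C9 is the one oxygen in the structure as drawn. The charges are IAO charges. The labelled atoms are C9, which carries the phenoxy oxygen, C4 and C1, the two carbons of the double bond in the ring, and C7, the methylene carbon; at them C9-C7 breaks, C9-C4 rises to a double bond, C1-C7 rises to a double bond and C4-C1 drops to a single bond. Signs aside, the labelled atoms bear about as much charge at the transition state as at the reactant end of the path. Take 100 steps computed alike whose labelled atoms bear about as much charge, signs aside, at the transition state: acetonitrile in the conductor-like model lowers the barrier in 51 of them, leaves it about the same in 33 and raises it in 16; this step is among the 33 with about the same barrier; in SMD acetonitrile raises this step's barrier.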